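How far along its path does the saddle point of this step lie, and does it stand where the saddle points of its class stand?

Let us begin at the reactant end of the path, where no bond has started to change and two separate molecules are present. One is `COC(=O)Oc1cccc([C:2]#[N+:3][S-:5])c1`, the other `Cl[C:1]#[CH:9]`. Read the nitrile sulfide atom by atom. C2 is triply bonded to N3, and N3 carries the formal positive charge. S5 is bonded to N3 alone and carries the formal negative charge. C2 carries one substituent, a benzene ring. That ring bears a methyl carbonate group, attached through an oxygen at the position meta to C2. N3 and S5 bear no group of their own. Now the alkyne: C1 bears a chlorine atom, C9 bears a hydrogen atom, and a triple bond joins the two carbons.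

The whole step, as drawn, is `COC(=O)Oc1cccc([C:2]#[N+:3][S-:5])c1.Cl[C:1]#[CH:9]>>COC(=O)Oc1cccc(-[c:2]2[n:3][s:5][c:1](Cl)[cH:9]2)c1`. As drawn, from left to right, this step is a 1,3-dipolar cycloaddition of a nitrile sulfide to an alkyne.

Two bonds form. C2-C9 is a new bond, between the carbon that bears the benzene ring and the carbon that bears hydrogen. S5-C1 is a new bond, between the sulfur and the carbon that bears chlorine. No bond breaks, and every atom of both molecules stands in the product. C2-N3 and C9-C1 are each drawn as triple bonds on the left and as ring bonds on the right; each keeps its two atoms joined and loses bond order.

The product `COC(=O)Oc1cccc(-[c:2]2[cH:9][c:1](Cl)[s:5][n:3]2)c1` holds a five-membered ring, running from C2 to N3, to S5, to C1, to C9 and back to C2. The three atoms C2, N3 and S5 come from the nitrile sulfide, and the two atoms C9 and C1 come from the alkyne. The product as drawn carries no formal charges. On its ring, the benzene ring with its methyl carbonate group stays on C2, the chlorine stays on C1 beside S5, and the hydrogen stays on C9 between C2 and C1.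

A bond's progress is the share made of its change in Wiberg bond order from end to end of the path; the energies, electronic, in the gas phase, at B3LYP-D3(BJ)/def2-SVP, count from the complex of the two partners. 15.5 kcal/mol up to the saddle point, -76.8 kcal/mol from end to end of the path. The saddle point has C2-C9 at 2.31 Å (bond order 0.22) and S5-C1 at 2.77 Å (bond order 0.20). There the two forming bonds have come 18% of their way on the mean; in its class, 205 steps computed alike, the median is 18% and eight of ten lie between 16% and 20%: this step lies inside that span. Up to a reaction energy of -75.4 kcal/mol, their median, these steps make up the more downhill half, with saddle points at a median of 17%; the other half at 19%: in this class the bonds have come less far at the saddle points of the more downhill steps; this step is of the more downhill half. Over 87 classes computed alike the classes' saddle points lie at a median of 27% in the most downhill third of the classes, by their median reaction energies (-107.9 kcal/mol to -31.5 kcal/mol), of 39% in the middle third and of 51% in the third at the uphill end (-9.5 kcal/mol to +39.7 kcal/mol); this step's class, at -75.4 kcal/mol, stands in the first third; for related steps textbooks know this direction, the more downhill the earlier the saddle point, as the Hammond postulate. Within 2 points of the median of this step's class: there lie eight of ten or more of its steps, and so much a next step of the class has to allow for; less far the more downhill that next step is. This step's reaction energy is better taken from ωB97M-V/def2-TZVP, which on the same geometries gives -85.1 kcal/mol. At ωB97M-V/def2-TZVP the median reaction energy for this step's class would be about -83 kcal/mol in place of -75.4 kcal/mol.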